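`O=[C:5]1[CH2:1][C@H:6](c2ccc(Br)cc2)[O:7]1>>O=[C:5]=[O:7].Brc1ccc([CH:6]=[CH2:1])cc1`

`C[C@@H:6]1[CH2:1][C:5](=O)[O:7]1>>C[CH:6]=[CH2:1].O=[C:5]=[O:7]`

Taken from left to right as drawn, each of the two reactions is a loss of carbon dioxide from a beta-lactone ([2+2] cycloreversion to an alkene).

The single change between the two structures is the group on C6: the 4-bromophenyl member carries a 4-bromophenyl group there, and the methyl member carries a methyl group. The left-hand side of each reaction is one molecule built around a four-membered ring. That ring runs from C5 through C1 and C6 to O7 and back to C5, and C5 also bears a doubly bonded oxygen outside the ring. The right-hand side of each reaction is two molecules: carbon dioxide, which holds C5 and O7, and an alkene, which holds C1 and C6. In both reactions, C1-C5 breaks and C6-O7 breaks, so the ring is gone. C1-C6 rises to a double bond, and O7-C5 rises to a double bond. The changed group sits directly on a reacting atom on both sides. On the left-hand side it is bonded to the ring atom C6, which also carries O7; on the right-hand side it is bonded to C6 as an alkene carbon. In the 4-bromophenyl member, the bromine stands further off, on the position of the benzene ring opposite the carbon bonded to C6.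

What is compared throughout is the electronic reaction energy in the gas phase; lower means more negative or less positive, and a lower member is named only where the two differ by more than 1.0 kcal/mol; a reaction energy is, for both members, the difference between the separate, relaxed molecules of the two sides, left-hand side subtracted from right-hand side; reactants and products keep the structures optimised at B3LYP-D3(BJ)/def2-SVP, at whichever level their energy is computed.

At M06-2X/def2-TZVP the reaction energy of the 4-bromophenyl member is -11.7 kcal/mol and that of the methyl member -7.9 kcal/mol: the 4-bromophenyl member is lower in reaction energy by 3.8 kcal/mol.

The reaction energies at ωB97M-V/def2-TZVP are -10.0 kcal/mol (the 4-bromophenyl member) and -6.8 kcal/mol (the methyl member): a difference of 3.2 kcal/mol, and the 4-bromophenyl member lies lower.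

On paper, the methyl member's reaction forwards and the 4-bromophenyl member's backwards add up to an exchange, whose energy is the methyl member's reaction energy less the 4-bromophenyl member's.

As the level changes, the 4-bromophenyl member's reaction energy shifts by +1.7 kcal/mol, the methyl member's by +1.1 kcal/mol; that takes the difference from +3.8 kcal/mol to +3.2 kcal/mol: a change of 0.6 kcal/mol.

For this class the count runs over 196 pairs, which draw on 106 reactions: the median shift of a reaction energy is 1.7 kcal/mol in size, the median change of a difference 0.3 kcal/mol; eight in ten differences change by 0.5 kcal/mol or less; a lower member is named at M06-2X/def2-TZVP in 140 pairs; at ωB97M-V/def2-TZVP that member stays lower in 137, gives way in none, and the call is too close in 3; this pair was itself counted for the class.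

If a pair is a new one of this class, no correction is applied: the difference at M06-2X/def2-TZVP is taken over at ωB97M-V/def2-TZVP, and eight times out of ten that misses by 0.5 kcal/mol or less; the ranking is kept in 137 of 140 ranked pairs; one reaction energy alone shifts by 1.7 kcal/mol in the median, at least double the 0.3 kcal/mol of a difference; the accuracy of either level is not what these counts test.

Held against that rule, this pair's difference changes by 0.6 kcal/mol, outside the rule's 0.5 kcal/mol; the 4-bromophenyl member stays the lower member, at M06-2X/def2-TZVP and at ωB97M-V/def2-TZVP.

How often such an estimate holds was counted on some computed cases of the class; for further cases it may hold less often.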